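`C[C@H:9]1[CH:2]=[C:7](c2ccc(C#N)cc2)[CH2:6][S:1]1(=O)=O`

Notes to self on this sulfur ring, so I can find my way back into it later. Reading the drawing: the five-membered ring holds S1 with its two oxygens, and both ring neighbours of S1 are carbons. C9 carries a methyl group and a hydrogen, and C6 is a methylene. C2 stands next to C9 and bears a hydrogen. C7 stands next to C6 and carries a phenyl ring with a cyano group at its para position. C2-C7 is the ring double bond.

The step as drawn: `C[C@H:9]1[CH:2]=[C:7](c2ccc(C#N)cc2)[CH2:6][S:1]1(=O)=O>>C/[CH:9]=[CH:2]/[C:7](c1ccc(C#N)cc1)=[CH2:6].O=[S:1]=O`. The step drawn here, read from left to right, is a cheletropic loss of sulfur dioxide from a 3-sulfolene to a diene. Going by the drawing, C9-S1 and C6-S1 break and sulfur dioxide leaves. C2-C7 drops to a single bond, while C9-C2 and C7-C6 each rise to a double bond.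

The saddle point and the minima on both sides were optimised at B3LYP-D3(BJ)/def2-SVP in the gas phase. Every other level in these notes is a single point on those geometries. How high is the barrier to losing sulfur dioxide? How far does that number shift from level to level? And what does the reaction energy come to at each level?

For these notes, energies are given in electronic energy at B3LYP-D3(BJ)/def2-SVP in the gas phase, unless something else is named, and a barrier is counted from the reactant at its lowest located minimum.

The shifts come first. Start with the dispersion term, basis set unchanged. At B3LYP-D3(BJ)/def2-SVP, in electronic energy, the D3(BJ) dispersion term moves the barrier, counted from the reactant at its lowest located minimum, by 0.2 kcal/mol, which counts as about the same. Next comes a change of basis set, with the dispersion term kept. Set against B3LYP-D3(BJ)/def2-SVP, B3LYP-D3(BJ)/6-31G(d)//B3LYP-D3(BJ)/def2-SVP raises the barrier, counted from the reactant at its lowest located minimum, by 2.2 kcal/mol, both in electronic energy in the gas phase. Then a different functional and a different basis set at once. Set against B3LYP-D3(BJ)/def2-SVP, M06-2X/6-311+G(d,p)//B3LYP-D3(BJ)/def2-SVP raises the barrier, counted from the reactant at its lowest located minimum, by 7.8 kcal/mol, both in electronic energy in the gas phase.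

Now the barriers themselves, in the same order of levels. The loss of sulfur dioxide costs a 19.0 kcal/mol barrier in electronic energy above the reactant at its lowest located minimum at B3LYP-D3(BJ)/def2-SVP in the gas phase. Next in line stands an 18.8 kcal/mol barrier in electronic energy above the reactant at its lowest located minimum at B3LYP/def2-SVP//B3LYP-D3(BJ)/def2-SVP in the gas phase. After that comes a 21.2 kcal/mol barrier in electronic energy above the reactant at its lowest located minimum at B3LYP-D3(BJ)/6-31G(d)//B3LYP-D3(BJ)/def2-SVP in the gas phase. The last entry is a 26.8 kcal/mol barrier in electronic energy above the reactant at its lowest located minimum at M06-2X/6-311+G(d,p)//B3LYP-D3(BJ)/def2-SVP in the gas phase.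

Now the far end of the path, the diene and sulfur dioxide set against the ring. The step as drawn has a 9.3 kcal/mol reaction energy in electronic energy between the separate, relaxed molecules of the two sides at B3LYP-D3(BJ)/def2-SVP in the gas phase. Next in line stands a 1.9 kcal/mol reaction energy in electronic energy between the separate, relaxed molecules of the two sides at B3LYP/def2-SVP//B3LYP-D3(BJ)/def2-SVP in the gas phase. After that comes a 12.3 kcal/mol reaction energy in electronic energy between the separate, relaxed molecules of the two sides at B3LYP-D3(BJ)/6-31G(d)//B3LYP-D3(BJ)/def2-SVP in the gas phase. The last entry is a 13.9 kcal/mol reaction energy in electronic energy between the separate, relaxed molecules of the two sides at M06-2X/6-311+G(d,p)//B3LYP-D3(BJ)/def2-SVP in the gas phase.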